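Which bonds change in the step `[H]/N=[C:2](/[C:3](C)=O)[C:5](N)=[CH2:1]>>C[C:3](=O)[CH2:1][C:5](N)=[C:2]=N`, and how high is its barrier? As drawn, C2 carries an imine nitrogen with one hydrogen and stands between two carbons: C3, the carbonyl carbon of an acetyl group, and C5, which bears an amino group and a double bond to the methylene end C1. Its class: steps of two public data sets, computed anew, in which bonds between the same elements form, break and change their order in the same pattern. The reactant is a neutral open chain with three double bonds: the carbon-oxygen double bond at C3, the carbon-nitrogen double bond at C2, and C5-C1. C2 bears no hydrogen, C5 bears none, and C1 bears two. The product is a neutral isomer of the reactant, and each hydrogen stays on the atom that holds it in the reactant: three on the methyl group, two on the amino nitrogen, one on the imine nitrogen, two on C1. Four bonds change, and all four lie among the carbons C1, C2, C3 and C5. The step carries the acetyl group from C2 to the methylene end. The C2-C3 bond breaks and the new bond C3-C1 forms. C5-C1 drops to a single bond, and C2-C5 rises to a double bond. At the saddle point the reacting atoms form a ring of four atoms. New in the product is a ketenimine unit with its hydrogen on nitrogen: C2 now bears two double bonds, one to C5 and one to nitrogen, and C1 links C5 to the carbonyl carbon C3. Barriers from the minimum at the reactant end of the path, in electronic energy, in the gas phase, on geometries optimised at B3LYP-D3(BJ)/def2-SVP. From B3LYP/def2-SVP to B3LYP-D3(BJ)/def2-SVP this step's barrier goes from 67.1 kcal/mol to 66.8 kcal/mol: by -0.3 kcal/mol. Over 808 steps of the class, computed alike, that change has a median of -0.4 kcal/mol; its middle eight tenths run from -1.4 kcal/mol to +0.4 kcal/mol: this step lies inside that span. A small median move, -0.4 kcal/mol: what counts on a next step of this class computed alike is the allowance, 1.0 kcal/mol around the barrier at B3LYP/def2-SVP with the median added: it held in eight of ten or more of these steps. This step's own sum, 66.7 kcal/mol, misses its barrier at B3LYP-D3(BJ)/def2-SVP by 0.1 kcal/mol: within the allowance; taken as it is, the barrier at B3LYP/def2-SVP misses that at B3LYP-D3(BJ)/def2-SVP by 0.3 kcal/mol; this step is itself among the 808 steps counted.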